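Which groups sit on the reacting atoms can be read from the step as drawn: `C=CC[N+:9](=[CH2:3])[O-:2].O=[N+]([O-])[CH:6]=[CH2:7]>>C=CC[N:9]1[CH2:3][C@@H:6]([N+](=O)[O-])[CH2:7][O:2]1`.

The step drawn here, read from left to right, is a 1,3-dipolar cycloaddition of a nitrone to an alkene.

What are the two molecules on the left? The nitrone `C=CC[N+:9](=[CH2:3])[O-:2]` carries an allyl group on N9, the atom with the formal positive charge. O2 carries the formal negative charge, and C3 is a methylene end, joined to N9 by a double bond.

The alkene `[CH2:7]=[CH:6][N+](=O)[O-]` is nitroethene. Its double bond is C6-C7: C6 bears the nitro group and one hydrogen, and C7 is a methylene end with no substituent.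

What stands on the right? One molecule, `C=CC[N:9]1[CH2:3][C@@H:6]([N+](=O)[O-])[CH2:7][O:2]1`, built around a saturated five-membered ring of O2, N9, C3, C6 and C7. N9 and O2 carry no formal charge in it. The nitro group stands on C6, which is a stereocentre here, drawn as one configuration.

Which bonds are new, and which are gone? Two bonds form. C3-C6 links the methylene end of the nitrone to the nitro-bearing carbon of the alkene, and O2-C7 links the oxygen to the methylene end of the alkene. C3-N9 drops to a single bond, and C6-C7 drops to a single bond.

In this class two molecules become one; both reaction energies are differences between the separate, relaxed molecules of the two sides, product side less reactant side; geometries, harmonic frequencies and energies are all computed at B3LYP-D3(BJ)/def2-SVP in the gas phase; free energies are for ideal gases at 298.15 K, each species at 1 atm. This step has an electronic reaction energy of -32.1 kcal/mol; in free energy it stands at -14.8 kcal/mol: a correction of +17.3 kcal/mol. +13.8 kcal/mol is the entropy term by itself: two freely moving molecules have become one, which trades translation and rotation for vibration; the rest of the correction, +3.5 kcal/mol, is zero-point energy and thermal enthalpy. Over all 22,021 computed steps in which two molecules become one, whatever their class, none larger than 28 non-hydrogen atoms, the correction has a median of +18.1 kcal/mol, and four in five lie between +16.1 kcal/mol and +19.7 kcal/mol; without a class to go by, the estimate is the electronic reaction energy plus 18.1 kcal/mol, give or take 2.0 kcal/mol. That count is mostly of cycloadditions, though, and a whole class of any kind can lie outside its margin, often at about 15 kcal/mol. +17.5 kcal/mol is the median correction of 493 counted steps of this one class; four in five of them lie from +16.6 kcal/mol to +18.5 kcal/mol; this step lies inside that range. To estimate the reaction energy in free energy of a further step of this class, add 17.5 kcal/mol to its electronic reaction energy and allow 1.0 kcal/mol (how far that range reaches from its median); the two margins come from how far the corrections scatter; the error of the level itself is in neither. For this step the coarser estimate is -14.0 kcal/mol, the computed value -14.8 kcal/mol: 0.8 kcal/mol away, inside the coarser rule's margin of 2.0 kcal/mol. Worked with the class's median, -32.1 kcal/mol plus 17.5 kcal/mol comes to -14.6 kcal/mol, 0.2 kcal/mol from the computed -14.8 kcal/mol, inside the class's margin of 1.0 kcal/mol; here the class's rule comes nearer.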